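I read the drawing first. The fluoro member is drawn as `C/[CH:1]=[CH:8]/[CH:9]=[CH:3]/Cl.FC[CH:6]=[O:7]>>C[C@H:1]1[CH:8]=[CH:9][C@@H:3](Cl)[C@H:6](CF)[O:7]1`. The diene `C/[CH:1]=[CH:8]/[CH:9]=[CH:3]/Cl` has a methyl group on C1 and a chlorine on C3. C8 and C9 sit between those two ends. The aldehyde `[O:7]=[CH:6]CF` has its carbonyl carbon at C6 and its oxygen at O7. C6 carries a fluoromethyl group. The other member keeps the same diene and takes `[O:7]=[CH:6]Cc1ccc(Cl)cc1` as its aldehyde. There the carbon next to C6 carries a 4-chlorophenyl ring in place of the fluorine.

So the one change sits on the carbon next to C6. No bond of that carbon is made or broken. Two bonds form: C3-C6 and C1-O7. The new ring holds C1, C8, C9, C3, C6 and O7. C9-C8 rises to a double bond. C1-C8, C3-C9 and C6-O7 each drop to a single bond. The path in both members is exo.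

What would the change do? The forecaster reasoned that the aldehyde would be the electron-poor partner. It expected a more electrophilic carbonyl carbon to pull the barrier down. The forecaster thought that fluorine would drain electron density from C6 through the one saturated carbon. The aryl ring should withdraw only weakly, with its chlorine too remote to matter much. The forecaster concluded that the fluoro member would have the lower barrier, and it guessed a definite gap between the two.

Unless something else is named, barriers are counted from the separated molecules and given in electronic energy, in the gas phase, at ωB97M-V/def2-TZVP//B3LYP-D3(BJ)/def2-SVP. The blind forecast that the fluoro member would have the lower barrier does not hold: the barrier in electronic energy above the separated molecules at ωB97M-V/def2-TZVP//B3LYP-D3(BJ)/def2-SVP in the gas phase for the 4-chlorophenyl member, 19.9 kcal/mol, is lower than that for the fluoro member, 21.0 kcal/mol. As for the size of the gap, the blind forecast of 1.5 kcal/mol for the gap by which the fluoro member would lie below the other, both barriers taken in electronic energy above the separated molecules at ωB97M-V/def2-TZVP//B3LYP-D3(BJ)/def2-SVP in the gas phase, came out 2.6 kcal/mol too large. For the one change in the structure, the barrier in electronic energy above the separated molecules at ωB97M-V/def2-TZVP//B3LYP-D3(BJ)/def2-SVP in the gas phase of the 4-chlorophenyl member lies 1.1 kcal/mol below that of the fluoro member.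

Next I look at each transition state. The charges are IAO charges and the bond orders are of Wiberg's kind, in the IAO basis, at B3LYP-D3(BJ)/def2-SVP. The atom to ask about is C6, where C3-C6 forms and the changed side chain is attached. I find a charge of 0.14 e on C6 at the transition state of the fluoro member, beside a charge of 0.16 e on C6 at the transition state of the 4-chlorophenyl member. The other forming bond is C1-O7, at the oxygen. I put it with the remaining measures of the saddle point. Across those measures, the two members are about the same in the mean share of their change in bond order that the two forming bonds have made, the charge on C3, the charge on C1, the charge on O7 and the synchronicity, all at the transition state. The transition state is central in both members.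

Where does the step end? On the product side, the reaction energy in electronic energy between the separate, relaxed molecules of the two sides at ωB97M-V/def2-TZVP//B3LYP-D3(BJ)/def2-SVP in the gas phase for the fluoro member, -30.7 kcal/mol, and that for the 4-chlorophenyl member, -30.8 kcal/mol, are about the same. One pair of barriers is left for me to read. The barrier in electronic energy above the separated molecules at B3LYP-D3(BJ)/def2-SVP in the gas phase for the fluoro member, 14.1 kcal/mol, and that for the 4-chlorophenyl member, 13.6 kcal/mol, are about the same.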